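`N[C:8](=O)[O:5]O.C[CH:1]=[CH2:6]`

Look at the ring of four atoms in which the bonds change: C1, C6, O5 and C8. Here is the reaction as drawn, with those labels on the atoms: `N[C:8](=O)[O:5]O.C[CH:1]=[CH2:6]>>C[C@@H:1]([C:8](N)=O)[CH2:6][O:5]O`. Take the left-hand partner. C8 carries an amino group, a carbonyl oxygen and O5, and O5 carries a second oxygen, which ends in a hydrogen. Now take the other partner. C1 holds the methyl group and is double-bonded to C6, the methylene end.

What has to happen across the ring? C1-C8 forms, C6-O5 forms, C8-O5 breaks, and C1-C6 drops to a single bond. That makes two bonds formed and one broken. Put differently, C8 and O5 part company, and each finds a new neighbour among the two carbons of the double bond. What stays untouched in the drawing? The amino group and the carbonyl oxygen stay on C8, the oxygen-oxygen bond stays on O5, and the methyl group stays on C1. In the drawn product, then, C1 bears the methyl group and the carbon C8, while C6 bears the chain of two oxygens.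

That leaves three questions for you. Where along the path does the transition state lie? How high is it? And do the bonds change together or one after the other?

We need two conventions for the walk along the path. Energies are given in electronic energy at B3LYP-D3(BJ)/def2-SVP in the gas phase, unless something else is named, and a barrier is counted from the complex of the two partners. Bond orders are Wiberg bond orders in the IAO basis and charges are IAO charges.

Start close to the reactant side of the stretch. Keep your eye on C1-C8 and C6-O5, the two bonds that form, and on C8-O5, the bond that breaks. 2% into the stretch of the path in which the bonds change, the electronic energy at B3LYP-D3(BJ)/def2-SVP in the gas phase stands at 24.2 kcal/mol above the complex of the two partners; C1-C8 is 2.56 Å long (bond order 0.02), C6-O5 is 2.31 Å long (0.03), C8-O5 is 1.41 Å long (0.92).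

Now turn to the saddle point. Where does it stand? The transition state lies at 44% of the stretch of the path in which the bonds change, and judged by how far the bond changes have come, the transition state is central.

And how high is it? For this step the calculation arrives at a barrier in electronic energy above the complex of the two partners at B3LYP-D3(BJ)/def2-SVP in the gas phase that comes to 58.1 kcal/mol. Right beside it stands a barrier in electronic energy above the complex of the two partners at ωB97M-V/def2-TZVP//B3LYP-D3(BJ)/def2-SVP in the gas phase that comes to 62.0 kcal/mol.

What about the timing of the bonds? Take each of the three in turn and ask where its change is at its midpoint. C1-C8 reaches half of its change at 46% of the stretch of the path in which the bonds change; C6-O5 reaches half of its change at 49% of that stretch; C8-O5 reaches half of its change at 49% of that stretch. And how many stages does the path have? The path runs in one stage.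

Now go to the far edge of the stretch and look at the same three bonds once more, along with the energy. 99% into the stretch of the path in which the bonds change, the electronic energy at B3LYP-D3(BJ)/def2-SVP in the gas phase stands at 5.0 kcal/mol above the complex of the two partners; C1-C8 is 1.54 Å long (bond order 0.92), C6-O5 is 1.47 Å long (0.92), C8-O5 is 2.15 Å long (0.08). At 99% of that stretch the path is not yet at its end: the energy there lies 15.7 kcal/mol above the minimum at the product end of the path. Over the whole step the calculation finds a reaction energy in electronic energy between the minima at the two ends of the path at B3LYP-D3(BJ)/def2-SVP in the gas phase that comes to -10.7 kcal/mol.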